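`CO/[CH:7]=[CH:3]\[CH:2]=[CH2:5].N#C[C:9]#[CH:4]>>CO[C@@H:7]1[CH:3]=[CH:2][CH2:5][CH:4]=[C:9]1C#N`

`N#C/[CH:7]=[CH:3]\[CH:2]=[CH2:5].N#C[C:9]#[CH:4]>>N#C[C@H:7]1[CH:3]=[CH:2][CH2:5][CH:4]=[C:9]1C#N`

One class holds both reactions shown: taken from left to right as drawn, either one is a Diels-Alder reaction with an alkyne as the dienophile.

Both reactions have the same alkyne on the left-hand side, with C4 bearing hydrogen and C9 bearing a cyano group. Beside it stands the same four-carbon diene chain, in which double bonds join C5 to C2 and C3 to C7 and a single bond joins C2 to C3. The right-hand side of each reaction is one molecule holding a six-membered ring of C7, C3, C2, C5, C4 and C9. Two new bonds form in both reactions: C5-C4 and C7-C9. C2-C3 rises to a double bond, C5-C2 and C3-C7 each drop to a single bond, and C4-C9 drops from a triple to a double bond. The methoxy member carries a methoxy group on C7, attached through its oxygen; the cyano member carries a cyano group on C7, attached through its carbon. On the left-hand side, this group sits on the diene end C7, an atom whose bonds change. On the right-hand side, it sits on that same atom, now a ring carbon bonded to C3, C9 and a hydrogen, next to C9.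

Right-hand side less left-hand side, taken between the separate, relaxed molecules of the two sides: that is either member's reaction energy; the four numbers rest on the structures optimised at B3LYP-D3(BJ)/def2-SVP, on which the harmonic frequencies are computed at the same level; what is compared throughout is the reaction energy at B3LYP-D3(BJ)/def2-SVP in the gas phase; which member has the lower, that is the more negative, reaction energy is said only for differences above 1.0 kcal/mol; free energy is meant at 298.15 K, with each molecule as an ideal gas at 1 atm; where two molecules become one, the free motion of two is traded for vibration in one, and the entropy so lost puts the reaction energy in free energy above the electronic one.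

The methoxy member's reaction energy in electronic energy amounts to -62.0 kcal/mol, the cyano member's to -58.8 kcal/mol; the two differ by 3.2 kcal/mol, with the methoxy member the lower.

The methoxy member has a reaction energy of -44.7 kcal/mol in free energy, the cyano member one of -42.4 kcal/mol; the two differ by 2.3 kcal/mol, with the methoxy member the lower.

The difference, the cyano member's reaction energy less the methoxy member's, is itself a reaction energy: that of a formal exchange, the cyano member's reaction run forwards and the methoxy member's run backwards.

As the kind of energy changes, the methoxy member's reaction energy shifts by +17.3 kcal/mol, the cyano member's by +16.4 kcal/mol; the difference reads +3.2 kcal/mol in electronic energy and +2.3 kcal/mol in free energy and so changes by 0.9 kcal/mol.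

For this class the count runs over 67 pairs, which draw on 89 reactions: a pair's difference changes by a median of 0.4 kcal/mol, against 16.5 kcal/mol for a reaction energy alone, both as sizes; in eight pairs out of ten the change is 0.6 kcal/mol or less; 53 pairs can be ranked in electronic energy, and in free energy the ranking is unchanged in 51, reversed in none and lost, as too close, in 2; this pair is part of that count.

On a further pair from this class, carry the difference in electronic energy over unchanged; eight times out of ten the difference in free energy lies within 0.6 kcal/mol of that; the lower member stays the lower in 51 of 53 pairs that can be ranked; single reaction energies are shifted at least twice as much, 16.5 kcal/mol against 0.4 kcal/mol in the median; whether the harmonic treatment is right in itself, these counts do not say.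

The rule, applied to this pair, misses by 0.9 kcal/mol, outside the 0.6 kcal/mol allowed; in electronic energy as in free energy, the lower reaction energy belongs to the methoxy member.

How often such an estimate holds was counted on some computed cases of the class; for further cases it may hold less often.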